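In `C[Si](C)(C)C[C:3]1=[CH:9][C@H:5](C)[N:1]=[N:2][CH2:6]1`, the nitrogens N1 and N2 are doubly bonded to each other and flanked by C5 and C6. C5 carries a methyl group and is joined to C9. C6 is a methylene joined to C3. C3 carries the trimethylsilylmethyl group, with the silicon one carbon away from the ring, and is double-bonded to C9.

The whole step is drawn as `C[Si](C)(C)C[C:3]1=[CH:9][C@H:5](C)[N:1]=[N:2][CH2:6]1>>C[Si](C)(C)C[C:3](/[CH:9]=[CH:5]\C)=[CH2:6].[N:2]#[N:1]`.

The step drawn here, read from left to right, is a retro-Diels-Alder loss of dinitrogen from a 3,6-dihydropyridazine to a diene.

Which bonds change? C5-N1 and C6-N2 break. The two nitrogens leave as `N#N`. C5-C9 rises to a double bond, C3-C6 rises to a double bond, and C9-C3 drops to a single bond. The carbon framework ends as the diene `C=C(/C=C\C)C[Si](C)(C)C`.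

What would one expect from these structures alone? The forecaster reasoned that the new nitrogen-nitrogen triple bond would be enormously stable. It reasoned that the diene would gain conjugation as well. The forecaster expected a very stable small molecule to leave and the reaction energy to be strongly negative. The forecaster pictured both carbon-nitrogen bonds breaking in one step. The ring should be flexible, and the substituents should stabilise the developing double bonds only weakly. The forecaster expected an early transition state because of the large release of energy, and it reasoned that this would lower the barrier.

How high is the climb? Unless something else is named, an energy here is an electronic energy at ωB97M-V/def2-TZVP on geometries from B3LYP-D3(BJ)/def2-SVP in the gas phase, and a barrier is counted from the reactant at its lowest located minimum. For this saddle point the calculation gives an 18.7 kcal/mol barrier in electronic energy above the reactant at its lowest located minimum at ωB97M-V/def2-TZVP//B3LYP-D3(BJ)/def2-SVP in the gas phase.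

The blind forecast of 31.0 kcal/mol for the barrier in electronic energy above the reactant at its lowest located minimum at ωB97M-V/def2-TZVP//B3LYP-D3(BJ)/def2-SVP in the gas phase lies 12.3 kcal/mol over the calculated value.

From where else can the climb be counted? One molecule reacts here, so there are no two partners to separate. The path does have a minimum of its own at the reactant end, and that is a starting point in its own right. The count from there comes to a 16.8 kcal/mol barrier in electronic energy above the minimum at the reactant end of the path at ωB97M-V/def2-TZVP//B3LYP-D3(BJ)/def2-SVP in the gas phase.

What happens when the method changes and the geometries stay? On the geometries optimised at B3LYP-D3(BJ)/def2-SVP, the saddle point's and those of the minima on both sides, the barrier in electronic energy above the reactant at its lowest located minimum in the gas phase comes to 14.5 kcal/mol at B3LYP-D3(BJ)/def2-SVP, 12.8 kcal/mol at B3LYP-D3(BJ)/def2-TZVP, 17.3 kcal/mol at M06-2X/6-311+G(d,p), 17.5 kcal/mol at M06-2X/def2-TZVP and 18.7 kcal/mol at ωB97M-V/def2-TZVP.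

Each of these can also be set against the level of the geometry. With the same functional and a new basis set, going from B3LYP-D3(BJ)/def2-SVP to B3LYP-D3(BJ)/def2-TZVP//B3LYP-D3(BJ)/def2-SVP, in electronic energy in the gas phase, lowers the barrier, counted from the reactant at its lowest located minimum, by 1.6 kcal/mol. With a new functional as well, going from B3LYP-D3(BJ)/def2-SVP to M06-2X/6-311+G(d,p)//B3LYP-D3(BJ)/def2-SVP, in electronic energy in the gas phase, raises the barrier, counted from the reactant at its lowest located minimum, by 2.8 kcal/mol. Going from B3LYP-D3(BJ)/def2-SVP to M06-2X/def2-TZVP//B3LYP-D3(BJ)/def2-SVP, in electronic energy in the gas phase, raises the barrier, counted from the reactant at its lowest located minimum, by 3.0 kcal/mol.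

Where does the step lead? The path ends with a reaction energy of -34.7 kcal/mol in electronic energy between the minima at the two ends of the path at ωB97M-V/def2-TZVP//B3LYP-D3(BJ)/def2-SVP in the gas phase.

The geometry's own level gives a reaction energy of -30.7 kcal/mol in electronic energy between the minima at the two ends of the path at B3LYP-D3(BJ)/def2-SVP in the gas phase.

Separation yields a reaction energy of -31.2 kcal/mol in electronic energy between the separate, relaxed molecules of the two sides at ωB97M-V/def2-TZVP//B3LYP-D3(BJ)/def2-SVP in the gas phase.

The blind forecast of -52.0 kcal/mol for the reaction energy in electronic energy between the separate, relaxed molecules of the two sides at ωB97M-V/def2-TZVP//B3LYP-D3(BJ)/def2-SVP in the gas phase lies 20.8 kcal/mol under the calculated value.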